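`O=[C:5]1[CH2:6]/[C:7](=C\c2ccncc2)[O:3]1`

A carbonyl oxygen sits on C5 and two hydrogens on C6, while C7 carries an exocyclic double bond to a carbon that bears one hydrogen and a pyridine ring, attached through the ring carbon opposite the nitrogen: `O=[C:5]1[CH2:6]/[C:7](=C\c2ccncc2)[O:3]1>>O=[C:5]=[CH2:6].C(c1ccncc1)=[C:7]=[O:3]`. The step drawn here, read from left to right, is a [2+2] cycloreversion of a 4-alkylidene beta-lactone to two ketenes.

Which atoms make up the ring of the reactant? Four of them: C5, C6, C7 and O3, linked in that sequence, with the bond from O3 back to C5 closing the ring. C5 is the carbonyl carbon of the ring ester, C6 is the methylene group between C5 and C7, and O3 is the ring oxygen between C7 and C5.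

How far does the pyridine ring stand from the reacting atoms? Its attachment carbon lies two bonds from C7, and the ring is drawn alike on both sides of the arrow. No atom carries a formal charge in any of the three structures.

Which bonds break? Two, and they lie opposite each other in the ring: C6-C7 breaks and C5-O3 breaks.

What is new in the two products? The ring is gone. C6-C5 rises to a double bond, which leaves C5 with two double bonds, one to C6 and one to its carbonyl oxygen, and C6 as a methylene end in `C=C=O`. O3-C7 rises to a double bond, which leaves C7 with two double bonds in `[O:3]=[C:7]=Cc1ccncc1`, one to O3 and one to the carbon bearing the pyridine ring.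

Gas phase, electronic energies, barriers from the reactant at its lowest located minimum; the geometries come from B3LYP-D3(BJ)/def2-SVP. Between B3LYP-D3(BJ)/def2-SVP and B3LYP-D3(BJ)/def2-TZVP this step's barrier moves by -4.5 kcal/mol: from 47.5 kcal/mol to 43.0 kcal/mol. Among the 42 steps of its class computed alike the median move is -4.1 kcal/mol; between -4.5 kcal/mol and -3.4 kcal/mol lie eight of ten: this step lies at the lower edge of that span. What to allow for on a next step of this class computed alike: 0.7 kcal/mol around the barrier at B3LYP-D3(BJ)/def2-SVP with the class's median added, as in eight of ten or more of these steps. For this step too the sum came within the allowance: 43.4 kcal/mol, 0.4 kcal/mol from its barrier at B3LYP-D3(BJ)/def2-TZVP; taken as it is, the barrier at B3LYP-D3(BJ)/def2-SVP misses that at B3LYP-D3(BJ)/def2-TZVP by 4.5 kcal/mol; this step is one of the 42 steps counted.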